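`c1cc([C:6]([CH2:1][O:8][CH:7]=[CH2:2])=[CH2:9])co1`

The bonds change within a ring of six atoms: C1, C6, C9, C2, C7 and O8. In the starting material `c1cc([C:6]([CH2:1][O:8][CH:7]=[CH2:2])=[CH2:9])co1` five links of this ring are already there. O8 is tied to the methylene C1 on one side and to the vinyl carbon C7 on the other. C7 carries a double bond to the terminal C2. C1 hangs on C6, which bears the furan ring and a double bond to the terminal C9. The sixth link is missing: C2 and C9 are two free alkene ends.

The product `c1cc([C:6](=[CH2:1])[CH2:9][CH2:2][CH:7]=[O:8])co1` tells what has to happen. C2-C9 forms. O8-C1 breaks. C7-O8 rises to a double bond, and this gives the aldehyde. C1-C6 rises to a double bond, and the alkene beside the furan now sits on the other side of C6. C2-C7 drops to a single bond, and C6-C9 drops to a single bond. In the optimised saddle point the six reacting atoms take the chair shape.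

How high is the climb to that chair? And from where is it counted, and with which method? A convention comes before any figure: the level is ωB97M-V/def2-TZVP//B3LYP-D3(BJ)/def2-SVP in the gas phase and the energies are given in electronic energy, unless something else is named; a barrier is counted from the reactant at its lowest located minimum.

For this allyl vinyl ether the calculation finds a 32.8 kcal/mol barrier in electronic energy above the reactant at its lowest located minimum at ωB97M-V/def2-TZVP//B3LYP-D3(BJ)/def2-SVP in the gas phase. The same saddle point has a second starting point, the minimum to which the path itself leads back on the reactant side. Counted from there, the result is a 31.8 kcal/mol barrier in electronic energy above the minimum at the reactant end of the path at ωB97M-V/def2-TZVP//B3LYP-D3(BJ)/def2-SVP in the gas phase.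

What do other methods make of the same geometries? Side by side, keeping the structures of the saddle point and of the minima on both sides as B3LYP-D3(BJ)/def2-SVP gave them, the barrier in electronic energy above the reactant at its lowest located minimum in the gas phase is 28.5 kcal/mol at B3LYP-D3(BJ)/def2-SVP, 32.6 kcal/mol at M06-2X/6-311+G(d,p), 33.1 kcal/mol at M06-2X/6-31G(d), 33.2 kcal/mol at ωB97X-D/def2-TZVP and 32.8 kcal/mol at ωB97M-V/def2-TZVP. Each of three of them also has its distance from the method that supplied the geometries. For one, set against B3LYP-D3(BJ)/def2-SVP, M06-2X/6-311+G(d,p)//B3LYP-D3(BJ)/def2-SVP raises the barrier, counted from the reactant at its lowest located minimum, by 4.2 kcal/mol, both in electronic energy in the gas phase. With the other basis, set against B3LYP-D3(BJ)/def2-SVP, M06-2X/6-31G(d)//B3LYP-D3(BJ)/def2-SVP raises the barrier, counted from the reactant at its lowest located minimum, by 4.6 kcal/mol, both in electronic energy in the gas phase. Finally, set against B3LYP-D3(BJ)/def2-SVP, ωB97X-D/def2-TZVP//B3LYP-D3(BJ)/def2-SVP raises the barrier, counted from the reactant at its lowest located minimum, by 4.7 kcal/mol, both in electronic energy in the gas phase.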